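The question: trace the step `CC(=O)OC[Se:4]C.C[C:2](=[O:3])[O:7][OH:6]>>CC(=O)OC[Se@:4](C)=[O:6].C[C:2]([OH:3])=[O:7]` along its path from the reactant end to the product end.

The answer starts at the reactant end, with the two molecules as drawn. On the left stand the selenide `CC(=O)OC[Se:4]C` and the peracid `C[C:2](=[O:3])[O:7][OH:6]`. In the selenide, Se4 carries two carbons: one of a methyl group and one of a methylene group, and that methylene group is joined to the oxygen of an acetate ester. In the peracid, C2 carries a methyl group, a double bond to O3 and a single bond to O7; O7 is joined to O6, and O6 bears H6. On the right, Se4 bears O6, and C2 belongs to a carboxylic acid in which O3 bears the former H6 and O7 is doubly bonded to C2. The ester group stands alike on both sides.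

As drawn, from left to right, this step is an oxidation of a selenide to the selenoxide by a peracid.

Reading the two sides against each other, Se4-O6 and H6-O3 form, while O6-H6 and O6-O7 break. In the drawing, C2-O3 drops to a single bond and O7-C2 rises to a double bond. So H6 passes from O6 to O3, and O6 passes from O7 to Se4. The drawing leaves open the height of the barrier, the place of the transition state and the sequence of the bond changes.

The numbers need a convention. Here the level is B3LYP-D3(BJ)/def2-SVP in the gas phase, energies are told in electronic energy and a barrier is measured from the complex of the two partners, save where something else is named. The bond orders are of Wiberg's kind, in the IAO basis and the charges are IAO charges.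

The atoms to look at on the climb are Se4 and O6, and then H6 and O3. Once 1% of the stretch of the path in which the bonds change lies behind, the electronic energy at B3LYP-D3(BJ)/def2-SVP in the gas phase has come to 5.8 kcal/mol above the complex of the two partners; Se4-O6 measures 2.62 Å (bond order 0.10), H6-O3 measures 1.84 Å (0.08), O6-H6 measures 0.99 Å (0.77), O6-O7 measures 1.48 Å (0.88).

Where does the transition state lie? The transition state lies at 30% of the stretch of the path in which the bonds change.

How high is that transition state? The climb comes out as a 9.4 kcal/mol barrier in electronic energy above the complex of the two partners at B3LYP-D3(BJ)/def2-SVP in the gas phase. Beside it stands an 18.1 kcal/mol barrier in electronic energy above the complex of the two partners at ωB97M-V/def2-TZVP//B3LYP-D3(BJ)/def2-SVP in the gas phase.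

How far have the changing bonds come at the transition state? The four forming and breaking bonds have made 22% of their change in bond order at the transition state, on average: by that measure (under 40% early, over 60% late) it is early; where it lies on the way, in per cent of the stretch, is another measure.

Which bonds have come further at that saddle point? At the transition state, O6-O7 is further along than H6-O3, and at the transition state, O6-H6 is less advanced than Se4-O6.

The path runs in one stage. The drawing names four bonds and leaves their sequence open.

Do the bonds change together or one after the other? Along the path O6-O7 changes before H6-O3, and along the path O6-H6 lags behind Se4-O6. Along the path H6-O3 and O6-H6 change together.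

Each bond has its own mark on the stretch. O6-O7 has made half of its change by 37% of the stretch of the path in which the bonds change, and Se4-O6 has made half of its change by 46% of that stretch. H6-O3 has made half of its change by 91% of that stretch, and O6-H6 has made half of its change by 92% of that stretch.

The bonds to look at next are O6-H6 and H6-O3, the two that hold H6. Once 99% of the stretch of the path in which the bonds change lies behind, the electronic energy at B3LYP-D3(BJ)/def2-SVP in the gas phase has come to 14.9 kcal/mol below the complex of the two partners; Se4-O6 measures 1.75 Å (bond order 1.07), H6-O3 measures 1.10 Å (0.60), O6-H6 measures 1.45 Å (0.26), O6-O7 measures 2.40 Å (0.03).

The point at 99% of that stretch is not the path's end: its energy stands 25.6 kcal/mol above the minimum at the product end of the path. The calculation gives a reaction energy that comes to -40.5 kcal/mol in electronic energy between the minima at the two ends of the path at B3LYP-D3(BJ)/def2-SVP in the gas phase.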